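`CC(C)/[CH:8]=[S+:1]/[O-:3].C[C:4](C1CC1)=[CH2:2]`

The bonds at stake are C8-C4, O3-C2, C8-S1 and C4-C2, in `CC(C)/[CH:8]=[S+:1]/[O-:3].C[C:4](C1CC1)=[CH2:2]>>CC(C)[C@H:8]1[S:1][O:3][CH2:2][C@@:4]1(C)C1CC1`. As drawn, from left to right, this step is a 1,3-dipolar cycloaddition of a sulfine (a thiocarbonyl oxide) to an alkene. This sulfine has two forms, and this step starts from the one with the larger group on carbon across from the oxygen; its barrier and reaction energy count from that form alone. The sulfine is the dipole: C8 carries an isopropyl group and one hydrogen and is double-bonded to S1, and S1, formally positive, carries O3, formally negative. The alkene has an unsubstituted methylene end, C2, double-bonded to C4, and C4 carries a methyl group and a cyclopropyl group. C8-C4 forms, joining the carbon of the sulfine to the substituted alkene carbon. O3-C2 forms, joining the oxygen of the sulfine to the methylene end. C8-S1 drops to a single bond, and C4-C2 drops to a single bond. The product is neutral, and its new ring runs C8, S1, O3, C2, C4 and back to C8: C8 now bears the isopropyl group, one hydrogen, S1 and C4, while C4 bears the methyl group, the cyclopropyl group, C2 and C8. Both C8 and C4 are drawn as stereocentres. In this class two molecules meet at the saddle point; its barriers here are measured from the separated molecules, at B3LYP-D3(BJ)/def2-SVP, gas phase, on that level's own geometries and harmonic frequencies. Vibrations keep half a quantum each even at absolute zero: the zero-point energy; its change on the way to the saddle point goes into the barrier. The electronic barrier of this step, 11.5 kcal/mol, becomes 13.1 kcal/mol with zero-point energy: the correction amounts to +1.6 kcal/mol. 491 steps counted for the class: a median correction of +1.5 kcal/mol, four in five between +1.3 kcal/mol and +1.8 kcal/mol; this step's correction lies inside that range. For a further step of the class: its electronic barrier plus 1.5 kcal/mol, margin 0.3 kcal/mol: enough in at least four of five counted steps. The rule's answer for this step is 13.0 kcal/mol, the calculated barrier 13.1 kcal/mol; they part by 0.1 kcal/mol: inside the margin. The def2-SVP basis is too small for the bonds of oxidised sulfur. On the same geometries the more reliable ωB97M-V/def2-TZVP gives this step an electronic barrier of 23.3 kcal/mol.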